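The reaction `C[NH:3][C:7]1(CO)[O:6][CH:4]1C>>C[NH:3][CH:4](C)[C:7](CO)=[O:6]` begins at C7, a carbon that carries a methylamino group and a hydroxymethyl group, next to C4, a carbon that carries a methyl group and one hydrogen. Sorted by what happens to the bonds, this step stands with steps that start from one molecule, from two public data sets, recomputed alike, in which likewise a carbon-nitrogen bond forms, a carbon-nitrogen bond breaks, a carbon-oxygen bond breaks and a carbon-oxygen single bond becomes a double bond. Membership goes by the changing bonds and by which of them share an atom, not by what else the molecule bears; the largest member has 10 non-hydrogen atoms. The reactant is an epoxide: C7, O6 and C4 make up a three-membered ring, and N3 lies outside that ring, attached to C7. C7 carries no hydrogen; its four bonds run to N3, O6, C4 and the hydroxymethyl carbon, and one carbon thus holds both a nitrogen and an oxygen. The methylamino group passes from C7 to C4 in this step: N3-C7 breaks and C4-N3 forms. O6 gives up its link to C4: C4-O6 breaks, and C7-O6 rises to a double bond. At the saddle point, the reacting atoms C4, N3, C7 and O6 form a ring of four atoms. The product is an open-chain ketone with a secondary amine on the carbon next to the carbonyl group: C7 is now the carbonyl carbon between the hydroxymethyl group and C4, and C4 bears the nitrogen beside its methyl group and hydrogen. Barriers from the minimum at the reactant end of the path, in electronic energy, in the gas phase, on geometries optimised at B3LYP-D3(BJ)/def2-SVP. -0.7 kcal/mol: by so much this step's barrier moves from B3LYP/def2-SVP, 51.8 kcal/mol, to B3LYP-D3(BJ)/def2-SVP, 51.1 kcal/mol. That move has a median of -0.9 kcal/mol in its class (128 steps computed alike) and runs from -2.0 kcal/mol to -0.4 kcal/mol in eight of ten: this step lies inside that span. Here the allowance outweighs the class's median move, -0.9 kcal/mol; take the barrier at B3LYP/def2-SVP of a next step computed alike and add the median of its class; the barrier at B3LYP-D3(BJ)/def2-SVP should lie within 1.1 kcal/mol of that: the sum lay that near in eight of ten or more of the steps counted. With nothing added this step's barriers at B3LYP/def2-SVP and at B3LYP-D3(BJ)/def2-SVP lie 0.7 kcal/mol apart; adding the median gives 50.9 kcal/mol and leaves 0.2 kcal/mol: within the allowance. This step belongs to the 128 steps counted.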